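Which bonds have to be made in `CCC[C:6](=[O:9])[CH:3]=[C:2]=[O:7].C[C:1]#[C:4]C>>CCC[c:6]1[o:9][c:1](C)[c:4](C)[c:2](=[O:7])[cH:3]1`, and which broken? Two bonds form: O9-C1 and C2-C4.

The step drawn here, read from left to right, is a [4+2] cycloaddition of an alpha-oxoketene with an alkyne to a 4H-pyran-4-one.

What do you have on the left? The alpha-oxoketene is an open chain. A propyl group stands on C6, which is doubly bonded to O9 and singly bonded to C3. C3 carries one hydrogen and is doubly bonded to C2, and C2 is doubly bonded to O7. The alkyne is the second molecule: C1 and C4 are joined by a triple bond, and each carries a methyl group.

What do you have on the right? One molecule, which holds a ring of six atoms. Its ring runs from O9 to C1, C4, C2, C3 and C6, and then back to O9.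

And what is broken? Every pair of atoms bonded on the left is still bonded on the right, so no bond breaks. What you see instead are changes of bond order. O9-C6 drops to a single bond, C3-C2 drops to a single bond, and C6-C3 rises to a double bond. The triple bond C1-C4 is a double bond in the product. There, C2 is a ring carbonyl carbon, bonded to O7 outside the ring.

One set of geometries, optimised at B3LYP-D3(BJ)/def2-SVP, serves both levels; all energies are electronic energies in the gas phase; reaction energies are differences between the separate, relaxed molecules of the two sides. For this step the calculation gives a reaction energy of -53.0 kcal/mol at B3LYP/def2-SVP and of -61.2 kcal/mol at B3LYP-D3(BJ)/def2-SVP; that is a shift of -8.2 kcal/mol. Over 277 counted steps of this class, the shift has its median at -6.0 kcal/mol; -7.2 kcal/mol to -4.8 kcal/mol holds eight of ten; among those counted, this step lies under that span. As to a further step of the class, the estimate of the reaction energy at B3LYP-D3(BJ)/def2-SVP is the value at B3LYP/def2-SVP less 6.0 kcal/mol, usually to within 1.2 kcal/mol (how far the span above reaches from its median); the margin is on the shift between the two levels alone, not on how accurate either level is. Applied to this step, the rule turns -53.0 kcal/mol into -59.0 kcal/mol (less 6.0 kcal/mol), against -61.2 kcal/mol at B3LYP-D3(BJ)/def2-SVP; the difference, 2.2 kcal/mol, is outside the margin.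

How often such an estimate holds was counted on some computed cases of the class; for further cases it may hold less often.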